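`FC(F)[C:3]#[N+:4][N-:6][CH:7]=[CH2:9]`

Look at the left side of the drawing and you find a difluoromethyl group on C3 and a vinyl group, made of C7 and C9, on N6: `FC(F)[C:3]#[N+:4][N-:6][CH:7]=[CH2:9]>>FC(F)[C:3]1=[N:4][N:6]=[CH:7][CH2:9]1`. The step drawn here, read from left to right, is a 1,5-electrocyclisation of an N-vinyl nitrile imine.

What do you have in the reactant? You have an open chain that runs C3, N4, N6, C7, C9. C3 carries the difluoromethyl group, whose own carbon bears two fluorines and a hydrogen and takes no part in the bond changes as drawn. C3 is joined to N4 by a triple bond. N4 bears a formal positive charge and is bonded to N6, which bears a formal negative charge. N6 holds the vinyl group through C7. C7 has one hydrogen, and C9, at the end of the chain, has two. Those hydrogens stay where they are on both sides of the arrow.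

Which atoms have to meet? The two ends of the chain, C3 and C9. C3-C9 is the one new bond, and it closes a five-membered ring made of C3, N4, N6, C7 and C9.

What happens along the chain? C3-N4, a triple bond on the left, is a double bond on the right. C7-C9 drops to a single bond. N6-C7 rises to a double bond. In the product the formal charges on N4 and N6 are gone, C3 still bears the difluoromethyl group, and C9 is a ring methylene.

Barriers from the reactant at its lowest located minimum, in electronic energy, in the gas phase, on geometries optimised at B3LYP-D3(BJ)/def2-SVP. -3.8 kcal/mol: by so much this step's barrier moves from M06-2X/def2-TZVP, 16.9 kcal/mol, to ωB97M-V/def2-TZVP, 13.1 kcal/mol. Of its class 100 steps are computed alike: for them that move has a median of -4.1 kcal/mol, and eight of ten lie between -5.1 kcal/mol and -3.7 kcal/mol: this step lies inside that span. For a next step of this class computed alike: add the class's median to the barrier at M06-2X/def2-TZVP and allow for 1.0 kcal/mol: in eight of ten or more of these steps the sum lay that near the barrier at ωB97M-V/def2-TZVP. For this step too the sum came within the allowance: 12.8 kcal/mol, 0.3 kcal/mol from its barrier at ωB97M-V/def2-TZVP; without the median added the miss is 3.8 kcal/mol; this step is itself among the 100 steps counted.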